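`CC[C+]([CH:4]=[CH2:9])[C:5](CC)=[CH2:6]`

The bond to be made is C9-C6, and no bond is broken outright in the step drawn as `CC[C+]([CH:4]=[CH2:9])[C:5](CC)=[CH2:6]>>CCC1=[C:5](CC)[CH2:6][CH2:9][CH+:4]1`.

The step drawn here, read from left to right, is a 4 pi electrocyclic ring closure of a pentadienyl cation.

What is the reactant? It is an open chain of five carbons with two ethyl groups attached, nine carbons in all. Read along the chain, the atoms are C9, C4, an unlabelled central carbon, C5 and C6. The central carbon carries the formal positive charge. C4 is double bonded to C9, and C5 is double bonded to C6, so the charged carbon stands between two carbon-carbon double bonds.

What sits at the reacting atoms? C9 and C6 are the two methylene ends of the chain, each bearing two hydrogens and nothing else. C4 bears one hydrogen. C5 bears an ethyl group and no hydrogen. The second ethyl group stands on the central carbon, so the two ethyl groups lie on neighbouring carbons, and the C4 side of the chain has none.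

Which bonds change, and how? C9-C6 forms and joins the two methylene ends. C9-C4 drops to a single bond. C5-C6 drops to a single bond as well. That makes one new bond and two double bonds lost from their drawn places.

What is new in the product? It holds a five-membered carbon ring, closed by C9-C6. A double bond now links C5 to the ring carbon bearing the other ethyl group, and the formal positive charge stands on C4, which keeps its one hydrogen.

On geometries from B3LYP-D3(BJ)/def2-SVP throughout: electronic energies in the gas phase, with barriers from the reactant at its lowest located minimum.

This step's barrier reads 5.0 kcal/mol at B3LYP-D3(BJ)/def2-SVP and 5.0 kcal/mol at B3LYP-D3(BJ)/def2-TZVP, a move by 0.0 kcal/mol.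

Eight of ten of the 188 steps of its class computed alike show a move between -0.8 kcal/mol and +0.4 kcal/mol, with a median of 0.0 kcal/mol: this step lies inside that span.

A small median move, 0.0 kcal/mol: what counts on a next step of this class computed alike is the allowance, 0.8 kcal/mol around the barrier at B3LYP-D3(BJ)/def2-SVP with the median added: it held in eight of ten or more of these steps.

For this step too the sum came within the allowance: 5.0 kcal/mol, 0.0 kcal/mol from its barrier at B3LYP-D3(BJ)/def2-TZVP; with nothing added the two barriers lie 0.0 kcal/mol apart; this step is itself among the 188 steps counted.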